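Which bonds change when these two molecules react, and how should I read the barrier of this step?

Look at what sits on the atoms that react. The molecule `CC[C:4](C)=[C:5]=O` is ethylmethylketene: C4 carries an ethyl group and a methyl group and has no hydrogen, and C5, its neighbour, carries the oxygen. A double bond joins C4 to C5, and C5 has a second double bond to its oxygen. The molecule `O=[C:9]=[CH:1]Br` is bromoketene: C1 carries a bromine atom and one hydrogen, and C9, its neighbour, carries the oxygen. A double bond joins C1 to C9, and C9 has a second double bond to its oxygen. The whole step, as drawn, is `CC[C:4](C)=[C:5]=O.O=[C:9]=[CH:1]Br>>CC[C@@:4]1(C)[C:5](=O)[C@@H:1](Br)[C:9]1=O`.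

The step drawn here, read from left to right, is a [2+2] cycloaddition of two ketenes to a cyclobutane-1,3-dione.

Now read the pairing of the atoms with care, since two bonds form and each links the two molecules. C4-C9 forms between the carbon with the ethyl and methyl groups and the oxygen-bearing carbon of bromoketene. C5-C1 forms between the oxygen-bearing carbon of ethylmethylketene and the carbon with the bromine. Each new bond therefore joins an oxygen-bearing carbon to a carbon that carries the other groups. In the same step, C4-C5 drops to a single bond and C1-C9 drops to a single bond. Every atom of both molecules stays in the product, and each oxygen keeps its double bond to carbon.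

The product, `CC[C@:4]1(C)[C:9](=O)[C@H:1](Br)[C:5]1=O`, has one new four-membered carbon ring. C4 now bears the ethyl and methyl groups and two ring bonds, C1 bears the bromine, the hydrogen and two ring bonds, and C5 and C9 each bear an oxygen and two ring bonds.

B3LYP-D3(BJ)/def2-SVP for energies, geometries and harmonic frequencies alike, ideal gases at 298.15 K and 1 atm each; in this class two molecules meet at the saddle point, and barriers count from the separated molecules. From electronic to Gibbs free energy a barrier adds three changes: zero-point energy, thermal enthalpy, and entropy times minus the temperature. 4.5 kcal/mol in electronic energy, 19.5 kcal/mol in free energy: a correction of +15.0 kcal/mol. Two molecules become one unit at the saddle point, so free motion turns into vibration: the entropy term alone comes to +14.2 kcal/mol. 99 reactions of the class are counted: their median correction is +13.8 kcal/mol, and four of five run from +12.9 kcal/mol to +14.7 kcal/mol; here it lies over that range. Among these reactions a correction of +13.8 kcal/mol brought the electronic barrier to the one in free energy, within a margin of 0.9 kcal/mol, in at least four cases in five. 4.5 kcal/mol plus 13.8 kcal/mol makes 18.3 kcal/mol; computed: 19.5 kcal/mol; the gap, 1.2 kcal/mol, lies outside the margin.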